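`C[CH2:5][C:9](=O)[NH:8]C(O)O`

C5-H8, N8-H8 and C5-C9 are the bonds to be made and broken in `C[CH2:5][C:9](=O)[NH:8]C(O)O>>O=[C:9]=[N:8]C(O)O.C[CH3:5]`. A class means here the same pattern of bonds that form, break or change their order, between the same elements; its members are steps of two public data sets, computed anew. The reactant `C[CH2:5][C:9](=O)[NH:8]C(O)O` is a secondary amide, a propanamide whose nitrogen carries a dihydroxymethyl group. C5 is the methylene carbon of the ethyl group: besides its bond to C9 it bears a methyl group and two hydrogens. C9 is the carbonyl carbon, bonded to C5 and N8 and doubly bonded to the carbonyl oxygen. N8 is the amide nitrogen, and it bears H8, C9 and the carbon of the dihydroxymethyl group. That carbon bears two hydroxyl groups and one hydrogen, and as drawn all of its bonds stay as they are. The methyl group on C5 also keeps its bonds as drawn. H8 is the one hydrogen that changes its partner, passing from nitrogen to carbon. C5-H8 forms and N8-H8 breaks in the same step, and C5-C9 breaks in that step too, which parts the ethyl fragment from the carbonyl carbon. N8-C9 rises to a double bond. At the saddle point the reacting atoms C5, H8, N8 and C9 form a ring of four atoms. One molecule becomes two: ethane `C[CH3:5]`, in which C5 now bears the former H8, and the isocyanate `O=[C:9]=[N:8]C(O)O`, in which C9 is doubly bonded to both N8 and oxygen and N8 has lost its hydrogen. On geometries from B3LYP-D3(BJ)/def2-SVP throughout: electronic energies in the gas phase, with barriers from the minimum at the reactant end of the path. This step's barrier is 88.4 kcal/mol at M06-2X/def2-TZVP and 89.0 kcal/mol at ωB97M-V/def2-TZVP: it moves by +0.6 kcal/mol. Its class, 175 steps computed alike, has a median of -0.5 kcal/mol for that change, with eight of ten from -2.0 kcal/mol to +0.7 kcal/mol: this step lies inside that span. Between M06-2X/def2-TZVP and ωB97M-V/def2-TZVP the class's median move is small, -0.5 kcal/mol: on a next step of this class computed alike it is the allowance that counts: 1.5 kcal/mol around the barrier at M06-2X/def2-TZVP with the median added, as in eight of ten or more of these steps. This step's own sum, 87.9 kcal/mol, misses its barrier at ωB97M-V/def2-TZVP by 1.1 kcal/mol: within the allowance; taken as it is, the barrier at M06-2X/def2-TZVP misses that at ωB97M-V/def2-TZVP by 0.6 kcal/mol; this step is one of the 175 steps counted.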